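How far along its path does the saddle point of this step lie, and how does that compare with other steps of its kind?

Begin at the reactant end of the path, before any bond has started to change. Two molecules lie there, and the whole step reads `[CH:8]#[N+:1][CH2-:2].CC/[CH:3]=[CH:9]/[N+](=O)[O-]>>CC[C@H:3]1[CH:8]=[N:1][CH2:2][C@@H:9]1[N+](=O)[O-]`. As drawn, from left to right, this step is a 1,3-dipolar cycloaddition of a nitrile ylide to an alkene.

Take the ylide, `[CH:8]#[N+:1][CH2-:2]`. It is a chain of three heavy atoms: C8, N1 and C2. C8 carries one hydrogen and is joined to N1 by a triple bond. N1 carries a formal positive charge and bears no hydrogen. C2 is a methylene end with two hydrogens and a formal negative charge. The molecule is neutral overall.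

Now the alkene, `CC/[CH:3]=[CH:9]/[N+](=O)[O-]`. Its double bond joins C3 and C9, and each of these two carbons carries one hydrogen. C3 bears an ethyl group, so the methylene of that group stands right next to the reacting carbon. C9 bears a nitro group, attached through its nitrogen. That nitrogen carries a formal positive charge and one of its oxygens a formal negative charge. The ethyl and nitro groups are drawn trans across the double bond.

Read across to the product, `CC[C@H:3]1[CH:8]=[N:1][CH2:2][C@@H:9]1[N+](=O)[O-]`. It is a five-membered ring of four carbons and one nitrogen. Two new bonds close it. C8-C3 forms between the hydrogen-bearing end of the ylide and the ethyl-bearing carbon of the alkene. C2-C9 forms between the methylene end of the ylide and the nitro-bearing carbon. C3-C9 drops to a single bond and remains a side of the ring. No drawn bond breaks in this step: every atom of both molecules is still present in the product. Going round the ring, the atoms run C3, C8, N1, C2, C9 and back to C3. C8 and N1 are now joined by a double bond, and the formal charges on N1 and C2 are gone, while the nitro group keeps its own. C3 still bears the ethyl group and C9 the nitro group, and each of these two carbons is now a stereocentre with a defined configuration. C8 still has its one hydrogen and C2 its two.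

How far a bond has come means the share that it has made of its change in Wiberg bond order between the path's two ends; energies are electronic, at B3LYP-D3(BJ)/def2-SVP, in the gas phase, counted from the complex of the two partners. The barrier comes to 4.4 kcal/mol, the reaction energy to -63.6 kcal/mol. The saddle point has C8-C3 at 2.26 Å (bond order 0.29) and C2-C9 at 2.75 Å (bond order 0.14). On the mean the two forming bonds have come 21% of their way at the saddle point; the 166 steps of its class computed alike show a median of 23%, eight of ten between 17% and 27%: this step lies inside that span. Of these steps the half with a reaction energy of -61.9 kcal/mol or under has its saddle points at a median of 22%, the other half at 24%: in this class the bonds have come less far at the saddle points of the more downhill steps; this step is of the more downhill half. Beside two other classes computed alike, from the most downhill on, each with its median reaction energy and the median of how far the bonds have come at its saddle points: this step's own class, 166 steps: -61.9 kcal/mol, 23%; 53 steps of the kind a [2+2] cycloaddition of a ketene with an alkene to a cyclobutanone: -28.4 kcal/mol, 41%; 34 steps of the kind a [2+2] cycloreversion of a beta-lactam to an alkene and an isocyanate: +13.8 kcal/mol, 66%. In this step's class the bonds have come within 6 points of the class's median in eight of ten or more of the steps: so much to allow for on a next step of the class; less far the more downhill that next step is. For steps of this kind the more reliable ωB97M-V/def2-TZVP puts the reaction energy about 8 kcal/mol lower than B3LYP-D3(BJ)/def2-SVP does, which would make it about -72 kcal/mol for this step. At ωB97M-V/def2-TZVP the median reaction energy for this step's class would be about -70 kcal/mol in place of -61.9 kcal/mol.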